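Bonds to make and break, by atom label, come straight off the drawing: `Fc1cc(F)cc([C@@H:8]2[CH:3]=[CH:4][CH2:7][CH:1]=[CH:5]2)c1>>Fc1cc(F)cc(-[c:8]2[cH:3][cH:4][cH:7][cH:1][cH:5]2)c1.[H][H]`. The step drawn here, read from left to right, is a loss of dihydrogen from a cyclohexa-1,4-diene to an arene.

H8-H7 is the one bond that forms, and H8-C8 and C7-H7 are the two that break. The reactant is a six-membered ring with two carbon-carbon double bonds, C3-C4 and C1-C5. C8 and C7 are its two saturated ring carbons. C8 bears H8 and a phenyl ring with fluorines on both meta positions, and C7 bears H7 and a second hydrogen. From C8 to C7, each way round the ring runs through two further carbons: C3 and C4 on one side, C5 and C1 on the other. The products are dihydrogen, made of H8 and H7, and two linked benzene rings, one of them fluorinated. In the new ring C8 bears no hydrogen and C7 bears one. C8-C3, C8-C5, C4-C7 and C7-C1, drawn single on the left, each gain double-bond character as arene ring bonds on the right, and the two double bonds of the reactant become arene ring bonds too.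

A barrier is counted from the reactant at its lowest located minimum; nothing was optimised in a solvent model: the gas-phase geometries are kept, and the energy in such a model is computed on them as they are; all barriers rest on electronic energies from B3LYP-D3(BJ)/def2-SVP. This step's barrier stands at 45.1 kcal/mol in a conductor-like polarizable continuum model of acetonitrile and at 45.4 kcal/mol in the SMD (solvation model based on density) continuum model of acetonitrile: a change of +0.3 kcal/mol. Taking the 117 counted steps of the class together, the shifts centre on a median of +0.3 kcal/mol, with eight of ten inside +0.2 kcal/mol to +0.3 kcal/mol; this step belongs to those counted and lies at the upper edge of that span. Should a further step of the class come up, the barrier in the SMD model of acetonitrile is estimated as the one in the conductor-like model of acetonitrile plus 0.3 kcal/mol; the margin on that is 0.1 kcal/mol, the span's greatest distance from the median; the margin speaks of the shift alone and leaves open whether either model is right. For the step at hand, 45.1 kcal/mol plus 0.3 kcal/mol gives 45.4 kcal/mol, the very value computed in the SMD model of acetonitrile, to the tenth; without the 0.3 kcal/mol of the rule the gap is 0.3 kcal/mol.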